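A: The forecaster could see the drawn structures and the list of bonds that change, and it could see no number of the calculation. The step as drawn is `O=[C:1]1[CH2:9][CH2:3][C@@H:2]1O>>O=[C:1]([CH3:9])/[CH:3]=[CH:2]\O`.

B: What can be read off the left side?

A: A ring of four carbons: C1, C9, C3 and C2. C1 carries the carbonyl oxygen, C2 carries the hydroxyl group, C9 is a methylene, and C3 holds H3.

B: And the right side?

A: An open chain. C9 has become a methyl group on the carbonyl carbon C1, C1 is bonded to C3, and C3 is double-bonded to C2, which keeps the hydroxyl group.

B: Which bonds are involved, then?

A: C2-C1 breaks, C3-C9 breaks and C3-H3 breaks. C9-H3 forms, C3-C1 forms, and C2-C3 rises to a double bond, all in the same step.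

B: What did the forecaster make of that for the barrier?

A: It reasoned that so many bonds changing in one step would be a geometrically awkward combination. It mistakenly thought that C3 and C9 offered nothing polar or strongly stabilizing at the migrating terminus, when C9 is in fact alpha to the polar C1 carbonyl group. It expected the hydroxyl group on C2 to help only with the developing double bond. The forecaster argued that a hydrogen shift across a breaking bond should be costly. From these points the forecaster inferred its figure for the barrier.

B: And H3 at the saddle point?

A: The forecaster pictured H3 between C3 and C9, with the two distances close to each other. It expected C3-H3 to be stretched and C9-H3 to be unfinished.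

B: Where on the path did it place that saddle point?

A: The forecaster reasoned that an exothermic step with extensive reorganization should have its saddle point near the middle of the path.

B: Now the calculation. How high is the barrier?

A: What follows is electronic energy at ωB97M-V/def2-TZVP on geometries from B3LYP-D3(BJ)/def2-SVP in the gas phase wherever nothing else is named, with each barrier counted from the minimum at the reactant end of the path. Keeping the structures of the saddle point and of the minima on both sides as B3LYP-D3(BJ)/def2-SVP gave them, the barrier in electronic energy above the minimum at the reactant end of the path in the gas phase is 84.8 kcal/mol at B3LYP-D3(BJ)/def2-SVP, 86.9 kcal/mol at M06-2X/def2-TZVP and 84.9 kcal/mol at ωB97M-V/def2-TZVP. The blind forecast of 72.0 kcal/mol for the barrier in electronic energy above the minimum at the reactant end of the path at ωB97M-V/def2-TZVP//B3LYP-D3(BJ)/def2-SVP in the gas phase came out 12.9 kcal/mol too low.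

B: How do the two ends of the path compare?

A: The step carries a -19.0 kcal/mol reaction energy in electronic energy between the minima at the two ends of the path at ωB97M-V/def2-TZVP//B3LYP-D3(BJ)/def2-SVP in the gas phase.

B: Now H3. What happens on C3?

A: The path opens with a C3-H3 distance of 1.10 Å at the reactant end of the path and reaches a C3-H3 distance of 1.48 Å at the transition state. The forecast of 1.38 Å for C3-H3 came out 0.10 Å too short, which counts as a hit.

B: And on C9?

A: The optimised structures pair a C9-H3 distance of 1.10 Å at the product end of the path with a C9-H3 distance of 1.20 Å at the transition state. The forecast of 1.42 Å for C9-H3 came out 0.22 Å too long.

B: How far have the bonds come at the saddle point?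

A: By bond order is meant the Wiberg bond order in the IAO basis, by charge the IAO charge, at B3LYP-D3(BJ)/def2-SVP. C9-H3 has made 66% of its change in bond order at the transition state, and C3-H3 has made 67% of its change in bond order. Among the ring bonds, C3-C9 has made 66% of its change in bond order, and C2-C1 has made 5% of its change in bond order. C3-C9 at the transition state, 2.28 Å, is longer than C2-C1, 1.55 Å, and the bond order of C2-C1 at the transition state, 0.89, is larger than that of C3-C9, 0.34. For the link between C3 and C1, C3-C1 has made -1% of its change in bond order at the transition state. On average the several forming and breaking bonds stand at 41% of their change in bond order.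

B: And the place of the saddle point on the path?

A: The blind forecast that the transition state would be central holds: the saddle point is central.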